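The bonds we have to deal with stand in the step as drawn: `c1c2c(C/C(=C\c3c(OC)[c:7]c(OC[CH:3]=[CH2:1])cc3)C2=O)ccc1O>>O=C1c2c(C/C1=C\c1ccc3OC[CH:3][CH2:1][c:7]3c1OC)ccc(c2)O`. C1-C7 forms, and C1-C3 turns into a single bond. This is a six-membered ring closure by an aryl radical onto an allyl group. Let us read the neighbourhood of the reacting atoms. C7 is the ring carbon that carries the unpaired electron in the reactant. On one side of it stands the ring carbon bearing the methoxy group, and on the other the ring carbon bearing the oxygen of the allyl group. C1 is the terminal methylene carbon of the allyl group, and C3 is the inner alkene carbon next to it. In the product, the unpaired electron stands on C3, inside the new ring. The side chain with the ketone and the phenol ring is attached next to the methoxy-bearing carbon, and the drawing changes no bond there.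

How close do C7 and C1 come at the saddle point? And what does C1-C3 look like in that same picture? The optimised saddle point has C1-C7 of length 2.35 Å in the transition structure, together with C1-C3 of length 1.34 Å at the saddle. Beside these we set C1-C3 at 1.32 Å at the reactant end and C1-C3 at 1.48 Å in the path's last minimum. For the ring bond we read C1-C7 at 1.51 Å at the product end.

Now, how high is the climb, and where does the step finish? Here, gas-phase electronic energy is meant, counted from the minimum on the reactant side. The energies and geometries come from a neural network potential named OrbMol v2. The calculation returns a barrier of 5.0 kcal/mol. For the whole step we have a reaction energy of -40.6 kcal/mol from the first minimum to the last. The barrier comes from a single initial conformer. The potential approximates ωB97M-V in def2-TZVPD.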